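A: The forecaster thought first of a ring closure on seeing `C/[CH:7]=[C:1](\C)[CH:2]=[O:9]` beside `C[C:1]1=[CH:2][O:9][C@H:7]1C`. The chain runs from C7 through C1 and C2 to O9, and C7-O9 forms, so the reacting atoms make a ring of four.

B: And the other bonds along that chain?

A: As drawn, C1-C7 drops to a single bond, C1-C2 rises to a double bond, and C2-O9 drops to a single bond. The labelled reaction is `C/[CH:7]=[C:1](\C)[CH:2]=[O:9]>>C[C@@H:7]1[O:9][CH:2]=[C:1]1C`.

B: What did the forecaster make of the energy balance?

A: The forecaster reasoned that an open conjugated chain with a carbonyl group would be traded for a small ring with a carbon-oxygen single bond. It expected the closure to cost energy for that reason. The forecaster inferred that the saddle point should then look like the ring and not like the open chain.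

B: Which has a consequence for the new bond.

A: Yes. The forecaster expected the forming bond to be already short at the saddle point.

B: And the height of the barrier?

A: The forecaster argued that the reverse opening of the ring would itself need activation, and that the forward direction should have to pay the reaction energy on top. The forecaster judged that the two methyl groups would change the result hardly at all.

B: Then to the geometry. Where does the new bond stand?

A: The calculation gives C7-O9 at 1.98 Å at the transition state, against C7-O9 at 1.48 Å at the product end of the path. The saddle point has a single imaginary frequency of 618i cm-1, and the path has a single stage.

B: How far has the bonding moved?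

A: A convention is needed here: by bond order is meant the Wiberg bond order in the IAO basis, by charge the IAO charge, at B3LYP-D3(BJ)/def2-SVP. The calculation gives a C7-O9 bond order of 0.52 at the transition state, and C7-O9 stands at 54% of its change in bond order.

B: What about the rest of the chain at that point?

A: The calculation gives a C1-C7 bond order of 1.22, a C1-C2 bond order of 1.50 and a C2-O9 bond order of 1.37.

B: Do the two ends of the new bond change in charge?

A: On the carbon end the calculation gives a charge of -0.08 e on C7 at the reactant end of the path and a charge of 0.10 e on C7 at the transition state. On the oxygen end it gives a charge of -0.39 e on O9 at the reactant end of the path and a charge of -0.44 e on O9 at the transition state.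

B: Now the energies. What is counted from where?

A: One convention: unless something else is named, an energy here is an electronic energy at ωB97M-V/def2-TZVP on geometries from B3LYP-D3(BJ)/def2-SVP in the gas phase, and a barrier is counted from the minimum at the reactant end of the path. The calculation gives a reaction energy of 22.4 kcal/mol in electronic energy between the minima at the two ends of the path at ωB97M-V/def2-TZVP//B3LYP-D3(BJ)/def2-SVP in the gas phase.

B: And the climb to the saddle point?

A: According to the calculation, the same saddle point gives a barrier in electronic energy above the minimum at the reactant end of the path in the gas phase of 50.9 kcal/mol at B3LYP-D3(BJ)/def2-SVP, 52.6 kcal/mol at M06-2X/def2-TZVP and 50.1 kcal/mol at ωB97M-V/def2-TZVP.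

B: Then the verdicts, item by item. The bond length?

A: On the length, the blind forecast of 1.95 Å for C7-O9 at the transition state came out 0.03 Å too short, which counts as a hit.

B: The place of the saddle point along the path?

A: On that, the blind forecast that the transition state would be late does not hold: the saddle point is central.

B: And the barrier?

A: On the barrier, the blind forecast of 42.0 kcal/mol for the barrier in electronic energy above the minimum at the reactant end of the path at ωB97M-V/def2-TZVP//B3LYP-D3(BJ)/def2-SVP in the gas phase came out 8.1 kcal/mol too low.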